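`CC(C)(OC(F)(F)F)[C:1]#[CH:9].Cl[B:5](Cl)[Cl:4]>>CC(C)(OC(F)(F)F)/[C:1](=[CH:9]/[Cl:4])[B:5](Cl)Cl`

`CC(C)(c1ccccc1)[C:1]#[CH:9].Cl[B:5](Cl)[Cl:4]>>CC(C)(c1ccccc1)/[C:1](=[CH:9]/[Cl:4])[B:5](Cl)Cl`

Each of the two reactions drawn here, read from left to right, is a haloboration of an alkyne, boron and the halogen adding to one side over four centres.

Common to the trifluoromethoxy member and the phenyl member is the whole reacting core. Each starts from a terminal alkyne: C9 is the end carbon and still carries its hydrogen, while C1 is the internal alkyne carbon, bonded to a quaternary carbon that also holds two methyl groups. The second molecule is the same in both, boron trichloride, `Cl[B:5](Cl)[Cl:4]`, in which B5 holds three chlorine atoms, one of them labelled Cl4. In each reaction two bonds form and one breaks: C1-B5 forms, C9-Cl4 forms, and B5-Cl4 breaks. C1-C9, a triple bond in the alkyne, is a double bond in the product.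

The two alkynes differ in one group on the quaternary carbon. The trifluoromethoxy member, `[CH:9]#[C:1]C(C)(C)OC(F)(F)F`, has a trifluoromethoxy group there, attached through its oxygen; the phenyl member, `[CH:9]#[C:1]C(C)(C)c1ccccc1`, has a phenyl ring, attached through a ring carbon. In both, the changed group stands on the carbon next to C1, one atom removed from that reacting centre, and it forms and breaks no bond as drawn.

The products, `CC(C)(OC(F)(F)F)/[C:1](=[CH:9]/[Cl:4])[B:5](Cl)Cl` and `CC(C)(/[C:1](=[CH:9]/[Cl:4])[B:5](Cl)Cl)c1ccccc1`, are alkenyl dichloroboranes. In each, C1 holds the dichloroboryl group and the quaternary carbon, and C9 holds Cl4 and its hydrogen.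

A barrier means, for both members, the height above the separated molecules; both kinds of energy rest on the geometries computed at B3LYP-D3(BJ)/def2-SVP, and the harmonic frequencies are computed there too; a gap is called only where it is larger than 1.0 kcal/mol; the level B3LYP-D3(BJ)/def2-SVP and the gas phase hold for every barrier here; 298.15 K and 1 atm, ideal gas, are the conditions of the free energies; the free energy, unlike the electronic energy, counts that two separate molecules give up free motion to reach one saddle point.

In electronic energy the calculation gives 12.6 kcal/mol for the trifluoromethoxy member and 14.0 kcal/mol for the phenyl member: the trifluoromethoxy member has the lower one, by 1.4 kcal/mol.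

In free energy the barrier is 26.0 kcal/mol for the trifluoromethoxy member and 27.1 kcal/mol for the phenyl member: the trifluoromethoxy member has the lower one, by 1.1 kcal/mol.

Going from electronic energy to free energy, the barrier of the trifluoromethoxy member moves by +13.4 kcal/mol, that of the phenyl member by +13.1 kcal/mol: the gap (the phenyl member's barrier less the trifluoromethoxy member's) goes from +1.4 kcal/mol to +1.1 kcal/mol and so moves by 0.3 kcal/mol.

Among 35 counted pairs that 39 reactions of the class form, the sizes of the moves have these medians: 12.2 kcal/mol for a barrier, 0.5 kcal/mol for a gap; for eight of ten gaps the move is 1.0 kcal/mol or less; among the 30 pairs with a called gap in electronic energy the order is the same in free energy for 29, the other way round for none and too close to call for 1; this pair is among those counted.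

For a further pair of this class, the estimate of the gap in free energy is the gap in electronic energy, to within 1.0 kcal/mol in eight cases of ten; the barriers themselves move at least twice as far: 12.2 kcal/mol in the median against 0.5 kcal/mol; how true the harmonic treatment is lies outside these numbers.

This pair's gap moves by 0.3 kcal/mol, within the 1.0 kcal/mol that eight of ten keep; the trifluoromethoxy member has the lower barrier in electronic energy and in free energy alike: the order holds.

How often such an estimate holds was counted on some computed cases of the class; for further cases it may hold less often.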